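Start with the drawing, `FC(F)(F)[C:3]1=[C:5](C(F)(F)F)[C@@:6]2(c3ccc(Br)cc3)O[C@@H:7]1[CH:2]=[CH:4]2`. Two bridgehead carbons, C6 and C7, are tied together by an oxygen atom and by two bridges of two carbons each. C6 carries a bromophenyl group, while C7 carries a hydrogen. In one bridge, C3 stands next to C7 and C5 next to C6, and each of these two carbons carries a trifluoromethyl group. In the other bridge, C2 stands next to C7 and C4 next to C6, and each of these carries a hydrogen.

Which bonds can go? Either bridge can leave as an alkyne, and the remaining five ring atoms then close up as a furan that keeps the oxygen between C6 and C7. On one path C6-C5 and C7-C3 break: `FC(F)(F)[C:3]1=[C:5](C(F)(F)F)[C@@:6]2(c3ccc(Br)cc3)O[C@@H:7]1[CH:2]=[CH:4]2>>FC(F)(F)[C:3]#[C:5]C(F)(F)F.Brc1ccc(-[c:6]2o[cH:7][cH:2][cH:4]2)cc1`. The departing piece is `FC(F)(F)C#CC(F)(F)F`, and `Brc1ccc(-[c:6]2[cH:4][cH:2][cH:7]o2)cc1` remains. On the other path C6-C4 and C7-C2 break: `FC(F)(F)[C:3]1=[C:5](C(F)(F)F)[C@:6]2(c3ccc(Br)cc3)O[C@H:7]1[CH:2]=[CH:4]2>>FC(F)(F)[c:3]1[c:5](C(F)(F)F)[c:6](-c2ccc(Br)cc2)o[cH:7]1.[CH:4]#[CH:2]`. Here acetylene, `[CH:4]#[CH:2]`, departs, and `FC(F)(F)[c:3]1[cH:7]o[c:6](-c2ccc(Br)cc2)[c:5]1C(F)(F)F` remains with both trifluoromethyl groups on its ring. The reactants drawn for these paths are mirror images, but either enantiomer can take either path. Each path breaks two bonds, the bridge that leaves rises from a double to a triple bond, and the bridge that stays becomes doubly bonded to C6 and C7 and drops to a single bond between its two carbons: C4-C2 on the one path, C5-C3 on the other.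

What would one expect from these structures alone? The forecaster reasoned that the trifluoromethyl groups would polarize and weaken the two bonds joining C3 and C5 to the bridgeheads. It argued that the alkyne carrying those groups would be an excellent partner in the orbital interactions of a cycloreversion. The forecaster thought that its extrusion should be the easier one, since the reverse addition to the aryl furan would be fast. Acetylene would have to leave through two unactivated bonds, and that transition state would lack the electronic stabilization. The forecaster expected that the loss of the more substituted bridge would have the lower barrier, and it guessed a figure for the gap between the two.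

Barriers are counted from the reactant at its lowest located minimum; unless something else is named they are given in electronic energy, in the gas phase, at ωB97M-V/def2-TZVP//B3LYP-D3(BJ)/def2-SVP. On the direction, the blind forecast that the loss of more substituted bridge path would have the lower barrier holds: the barrier in electronic energy above the reactant at its lowest located minimum at ωB97M-V/def2-TZVP//B3LYP-D3(BJ)/def2-SVP in the gas phase on the loss of less substituted bridge path, 39.7 kcal/mol, is higher than that on the loss of more substituted bridge path, 35.6 kcal/mol. The blind forecast of 6.0 kcal/mol for the gap by which the loss of more substituted bridge path would lie below the other, both barriers taken in electronic energy above the reactant at its lowest located minimum at ωB97M-V/def2-TZVP//B3LYP-D3(BJ)/def2-SVP in the gas phase, came out 1.9 kcal/mol too large, which counts as a hit.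

Set side by side, the barrier in electronic energy above the reactant at its lowest located minimum at ωB97M-V/def2-TZVP//B3LYP-D3(BJ)/def2-SVP in the gas phase of the loss of less substituted bridge path lies 4.1 kcal/mol above that of the loss of more substituted bridge path. The loss of more substituted bridge path is favoured over the loss of less substituted bridge path, of the paths computed.

What sets the two transition states apart? The bond orders are of Wiberg's kind, in the IAO basis and the charges are IAO charges, at B3LYP-D3(BJ)/def2-SVP. The two paths are about the same in the mean share of their change in bond order that the two breaking bonds have made, the charge on C6 and the charge on C7, all at the transition state. The two paths part in their synchronicity, where the synchronicity at the transition state of the loss of less substituted bridge path, 0.94, is larger than that at the transition state of the loss of more substituted bridge path, 0.86.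

What do the departing carbons carry at that point? On the path that expels the trifluoromethylated bridge they carry -0.08 e on C3 at the transition state of the loss of more substituted bridge path and -0.12 e on C5. On the rival path they carry -0.20 e on C2 at the transition state of the loss of less substituted bridge path and -0.20 e on C4.

Where do the products lie once the fragments have parted? The reaction energy in electronic energy between the separate, relaxed molecules of the two sides at ωB97M-V/def2-TZVP//B3LYP-D3(BJ)/def2-SVP in the gas phase on the loss of less substituted bridge path, 14.4 kcal/mol, is lower than that on the loss of more substituted bridge path, 23.6 kcal/mol.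

A second pair of barriers stands beside the first: the barrier in electronic energy above the reactant at its lowest located minimum at B3LYP-D3(BJ)/def2-SVP in the gas phase on the loss of less substituted bridge path, 33.9 kcal/mol, is higher than that on the loss of more substituted bridge path, 28.4 kcal/mol.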